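Take the step as drawn, `Fc1c(F)c(F)c([C@@H:7]2[CH2:8][CH:2]=[N:3]2)c(F)c1F>>Fc1c(F)c(F)c(/[CH:7]=[N:3]\[CH:2]=[CH2:8])c(F)c1F`, and list the bonds that change. C8-C7 breaks. C8-C2 rises to a double bond, N3-C7 rises to a double bond, and C2-N3 drops to a single bond. Count them: one bond breaks, and the other three change their order.

What sits on these atoms? The reactant holds a four-membered ring. Its members are C7, C8, C2 and N3, and the double bond of that ring joins C2 to N3. C8 is a methylene group, C2 carries one hydrogen, and C7 carries one hydrogen and a benzene ring with five fluorine atoms. You can see that this fluorinated ring stands on one end of the bond that breaks. Now read the product: an open chain runs from C8 through C2 and N3 to C7, and the fluorinated ring is still on C7. As drawn, from left to right, this step is a four-electron ring opening of a 1-azetine.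

What do you ask next? How long has the breaking bond become at the transition state, how far have the other three bonds moved, and does either end of the breaking bond take up charge?

Start with the length. The optimised structures have C8-C7 at 1.57 Å at the reactant end of the path and C8-C7 at 2.15 Å at the transition state. Now a word on the terms for the rest: charges are IAO charges and bond orders are Wiberg bond orders in the IAO basis, at B3LYP-D3(BJ)/def2-SVP. For the breaking bond, you read a C8-C7 bond order of 0.54 at the transition state. How far is that along its way? C8-C7 has made 47% of its change in bond order. Beside it the calculation has a C8-C2 bond order of 1.31, an N3-C7 bond order of 1.29 and a C2-N3 bond order of 1.62.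

And the charge? The methylene end has a charge of -0.29 e on C8 at the reactant end of the path and a charge of -0.34 e on C8 at the transition state. The end with the fluorinated ring has a charge of 0.00 e on C7 at the reactant end of the path and a charge of 0.04 e on C7 at the transition state.

Where between reactant and product does this structure lie? This is a central transition state. How many stages does the path have? The path has a single stage.

How high is the climb, then? You need the convention for that: unless something else is named, an energy here is an enthalpy at ωB97M-V/def2-TZVP on geometries from B3LYP-D3(BJ)/def2-SVP in the gas phase, and a barrier is counted from the reactant at its lowest located minimum. The calculation gives a barrier of 38.2 kcal/mol in enthalpy above the reactant at its lowest located minimum at ωB97M-V/def2-TZVP//B3LYP-D3(BJ)/def2-SVP in the gas phase. And where does the step end? The computed end of the step stands at a reaction energy of -2.6 kcal/mol in enthalpy between the separate, relaxed molecules of the two sides at ωB97M-V/def2-TZVP//B3LYP-D3(BJ)/def2-SVP in the gas phase.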